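Groups at the reacting atoms, read off `FC(F)(F)c1ccc(/[C:8]([CH3:5])=[CH:1]/[CH:6]=[O:2])cc1>>FC(F)(F)c1ccc([C:8](=[CH2:5])/[CH:1]=[CH:6]\[OH:2])cc1`: C5 is a methyl carbon on C8, and C8 also bears a benzene ring with a trifluoromethyl group para to it. C8 is doubly bonded to C1, which bears one hydrogen and is joined to C6. C6 is the aldehyde carbon, with one hydrogen of its own and a double bond to O2. O2 has C6 as its sole neighbour and bears no hydrogen. H5 is one of the three hydrogens on C5. Read from C8 to O2 in the reactant `[CH3:5]/[C:8](=[CH:1]\[CH:6]=[O:2])c1ccc(C(F)(F)F)cc1`, double and single bonds alternate: C8-C1 double, C1-C6 single, C6-O2 double. As drawn, from left to right, this step is a [1,5] sigmatropic shift of hydrogen from a methyl group, cis to the carbonyl group, to the oxygen of an enone or enal, giving a dienol. H5 sits on C5 at one end of the chain C5, C8, C1, C6, O2, and on O2 at the other end in the product. H5-C5 breaks and H5-O2 forms. C5-C8 rises to a double bond, and C8-C1 drops to a single bond. C1-C6 rises to a double bond, and C6-O2 drops to a single bond. New in the dienol `[CH2:5]=[C:8](/[CH:1]=[CH:6]\[OH:2])c1ccc(C(F)(F)F)cc1` are a methylene end at C5, with two hydrogens left on it, and a hydroxyl group at O2, carried by C6. The benzene ring now stands on C8, an inner carbon of the diene. Barriers from the reactant at its lowest located minimum, in electronic energy, in the gas phase, on geometries optimised at B3LYP-D3(BJ)/def2-SVP. This step's barrier reads 26.3 kcal/mol at B3LYP-D3(BJ)/def2-SVP and 27.0 kcal/mol at B3LYP-D3(BJ)/def2-TZVP, a move by +0.7 kcal/mol. In its class 225 steps are computed alike, median move +1.1 kcal/mol; between +0.7 kcal/mol and +1.7 kcal/mol fall eight of ten moves: this step lies at the lower edge of that span. The B3LYP-D3(BJ)/def2-TZVP barrier of a next step computed alike is estimated from its B3LYP-D3(BJ)/def2-SVP barrier by adding the class's median, and 0.6 kcal/mol is the allowance: in the class itself that held for eight of ten or more of the steps. Left as they are, this step's two barriers are 0.7 kcal/mol apart; the sum comes to 27.4 kcal/mol with the median, 0.4 kcal/mol away: within the allowance. This step belongs to the 225 steps counted.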